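Bonds to make and bonds to break: that is where we begin, so let us draw the reaction on the board. `CC[N+:4](=[CH2:8])[O-:3].CC(C)C[C:1]#[CH:5]>>CC[N:4]1[CH2:8][C:1](CC(C)C)=[CH:5][O:3]1`

Two bonds form, C8-C1 and O3-C5. Nothing drawn on the left breaks outright, but C8-N4 drops to a single bond and C1-C5 drops to a double bond. Now let us see who carries what. C8 is the methylene end of the left-hand molecule, N4 bears the ethyl group and the positive charge, and O3 bears the negative charge. On the alkyne, C1 carries the branched alkyl chain and C5 carries its hydrogen. The product holds a ring of five atoms, O3, N4, C8, C1 and C5, with C1-C5 as its double bond.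

As drawn, from left to right, this step is a 1,3-dipolar cycloaddition of a nitrone to an alkyne.

We take the saddle point and the minima on both sides as optimised at B3LYP-D3(BJ)/def2-SVP in gas phase, and at that saddle point the reacting atoms form a ring of five atoms. Every other level we discuss is a single point on those geometries. Two questions are open: how high is the barrier, and what number does each level give for it?

Unless something else is named, an energy here is an electronic energy at B3LYP-D3(BJ)/def2-SVP in the gas phase and a barrier is counted from the separated molecules. The calculation gives a barrier of 10.5 kcal/mol above the separated molecules, in electronic energy at B3LYP-D3(BJ)/def2-SVP in the gas phase. Between the two sides of the reaction we have a reaction energy of -48.4 kcal/mol between the separate, relaxed molecules of the two sides, in electronic energy at B3LYP-D3(BJ)/def2-SVP in the gas phase.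

Let us keep the functional and change the basis set: what does B3LYP-D3(BJ)/def2-TZVP give? We find a barrier of 15.1 kcal/mol above the separated molecules, in electronic energy at B3LYP-D3(BJ)/def2-TZVP//B3LYP-D3(BJ)/def2-SVP in the gas phase. For the two sides we write down a reaction energy of -40.9 kcal/mol between the separate, relaxed molecules of the two sides, in electronic energy at B3LYP-D3(BJ)/def2-TZVP//B3LYP-D3(BJ)/def2-SVP in the gas phase. In electronic energy in the gas phase, the change from B3LYP-D3(BJ)/def2-SVP to B3LYP-D3(BJ)/def2-TZVP//B3LYP-D3(BJ)/def2-SVP raises the barrier, counted from the separated molecules, by 4.6 kcal/mol.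

Next on the board goes B3LYP/6-31G(d). Its single point has a barrier of 16.8 kcal/mol above the separated molecules, in electronic energy at B3LYP/6-31G(d)//B3LYP-D3(BJ)/def2-SVP in the gas phase. Its entry for the two sides is a reaction energy of -44.4 kcal/mol between the separate, relaxed molecules of the two sides, in electronic energy at B3LYP/6-31G(d)//B3LYP-D3(BJ)/def2-SVP in the gas phase. In electronic energy in the gas phase, the change from B3LYP-D3(BJ)/def2-SVP to B3LYP/6-31G(d)//B3LYP-D3(BJ)/def2-SVP raises the barrier, counted from the separated molecules, by 6.3 kcal/mol.

Now we change the functional. What of PBE0-D3(BJ)/def2-TZVP? The computed value is a barrier of 13.0 kcal/mol above the separated molecules, in electronic energy at PBE0-D3(BJ)/def2-TZVP//B3LYP-D3(BJ)/def2-SVP in the gas phase. Beside it we note a reaction energy of -50.1 kcal/mol between the separate, relaxed molecules of the two sides, in electronic energy at PBE0-D3(BJ)/def2-TZVP//B3LYP-D3(BJ)/def2-SVP in the gas phase. In electronic energy in the gas phase, the change from B3LYP-D3(BJ)/def2-SVP to PBE0-D3(BJ)/def2-TZVP//B3LYP-D3(BJ)/def2-SVP raises the barrier, counted from the separated molecules, by 2.5 kcal/mol.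

That leaves M06-2X/6-311+G(d,p). Here we have a barrier of 15.1 kcal/mol above the separated molecules, in electronic energy at M06-2X/6-311+G(d,p)//B3LYP-D3(BJ)/def2-SVP in the gas phase. The two sides stand apart by a reaction energy of -47.2 kcal/mol between the separate, relaxed molecules of the two sides, in electronic energy at M06-2X/6-311+G(d,p)//B3LYP-D3(BJ)/def2-SVP in the gas phase. In electronic energy in the gas phase, the change from B3LYP-D3(BJ)/def2-SVP to M06-2X/6-311+G(d,p)//B3LYP-D3(BJ)/def2-SVP raises the barrier, counted from the separated molecules, by 4.6 kcal/mol.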